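At the reactant end of the path stand two separate molecules, and the reaction as drawn is `Br[C:8]#[N+:5][O-:9].CCOC(=O)[C:6]#[CH:3]>>CCOC(=O)[c:6]1[o:9][n:5][c:8](Br)[cH:3]1`. The first is a chain of four atoms: bromine on C8, C8 joined by a triple bond to N5, and N5 joined by a single bond to O9. N5 carries a formal positive charge and O9 a formal negative one. In the second molecule C3 and C6 share a triple bond. C3 carries a hydrogen, and C6 carries the ester group. At this end C8 and C3 share no bond, and O9 and C6 share none.

Two bonds must form, C8-C3 and O9-C6. Read around the drawn product, the atoms run O9, N5, C8, C3, C6 and back to O9. That ring has five atoms. The ester group stays on C6, bromine stays on C8, and the hydrogen stays on C3.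

As drawn, from left to right, this step is a 1,3-dipolar cycloaddition of a nitrile oxide to an alkyne.

Three questions stay open: the place of the transition state, the height of its barrier, and the order of the two new bonds. For the energies, what follows is electronic energy at B3LYP-D3(BJ)/def2-SVP in the gas phase, with each barrier counted from the complex of the two partners, wherever nothing else is named. For the bonds, the charges are IAO charges and the bond orders are of Wiberg's kind, in the IAO basis.

Where does the transition state lie? The transition state lies at 20% of the stretch of the path in which the bonds change.

How high is it? The climb comes out as a 12.0 kcal/mol barrier above the complex of the two partners, in electronic energy at B3LYP-D3(BJ)/def2-SVP in the gas phase. Beside it stands a 14.8 kcal/mol barrier above the complex of the two partners, in electronic energy at ωB97M-V/def2-TZVP//B3LYP-D3(BJ)/def2-SVP in the gas phase.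

The pairs to look at next are C8 with C3 and O9 with C6. 26% of the way along the stretch of the path in which the bonds change, the electronic energy at B3LYP-D3(BJ)/def2-SVP in the gas phase lies 11.5 kcal/mol above the complex of the two partners; C8-C3 measures 2.12 Å (bond order 0.35), O9-C6 measures 2.42 Å (0.20).

Do the two new bonds form together, or one after the other? Along the path O9-C6 lags behind C8-C3. In numbers, C8-C3 has made half of its change by 40% of the stretch of the path in which the bonds change, and O9-C6 has made half of its change by 60% of that stretch. The path runs in one stage.

How far have the forming bonds come at the transition state? Early or late is judged here by the bond orders: on average the two forming bonds have come 17% of their way at the transition state (early under 40%, late over 60%), which makes it early; the place on the way, in per cent of the stretch, is a second measure.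

How do C8-C3 and O9-C6 stand towards the close of the stretch? 99% of the way along the stretch of the path in which the bonds change, the electronic energy at B3LYP-D3(BJ)/def2-SVP in the gas phase lies 67.8 kcal/mol below the complex of the two partners; C8-C3 measures 1.46 Å (bond order 1.20), O9-C6 measures 1.44 Å (1.06).

From the point at 99% of that stretch the energy has 16.2 kcal/mol yet to fall to the minimum at the product end of the path. The calculation gives a reaction energy of -84.0 kcal/mol between the minima at the two ends of the path, in electronic energy at B3LYP-D3(BJ)/def2-SVP in the gas phase.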